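The forecaster thought first of the two reacting oxygens and judged them chemically similar. The reaction as drawn is `Cc1ccc([C:2](/[CH:7]=[C:6](/C)[O:8][C:4](C)=O)=[O:3])cc1>>Cc1ccc(/[C:2](=[CH:7]/[C:6](C)=[O:8])[O:3][C:4](C)=O)cc1`. As drawn, from left to right, this step is a 1,5-shift of an acyl group between the two oxygens of an enol ester of a 1,3-dicarbonyl compound. On the left the acetyl group, with its carbonyl carbon C4, sits on O8, and O8 is attached to C6, which also carries a methyl group. O3 is the ketone oxygen on C2, and C2 also carries the ring with the para methyl group. C7 joins C2 to C6. On the right the acetyl group sits on O3, and O8 has become the ketone oxygen on C6. So O3-C4 forms and O8-C4 breaks. Along the chain, C2-C7 rises to a double bond and C6-O8 rises to a double bond, while O3-C2 drops to a single bond and C7-C6 drops to a single bond.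

The forecaster reasoned that O3 would be only a weak attacker on C4. It also expected C4 to pyramidalize on the way, and that should cost energy. Against this it expected a well preorganized cycle and a transition state helped by the delocalized bridge. The forecaster inferred a figure for the barrier from this balance. Reactant and product should be nearly equal in energy, so the forecaster expected a central transition state. The forecaster pictured the two partial carbon-oxygen bonds as nearly equal, with the forming O3-C4 a little longer than the breaking O8-C4.

In the calculation the transition state has a single imaginary frequency of 367i cm-1, and the path has a single stage. How high is that climb? Barriers are counted from the reactant at its lowest located minimum; unless something else is named they are given in electronic energy, in the gas phase, at ωB97M-V/def2-TZVP//B3LYP-D3(BJ)/def2-SVP. From the optimised structures comes a barrier in electronic energy above the reactant at its lowest located minimum at ωB97M-V/def2-TZVP//B3LYP-D3(BJ)/def2-SVP in the gas phase that comes to 13.6 kcal/mol. The blind forecast of 29.0 kcal/mol for the barrier in electronic energy above the reactant at its lowest located minimum at ωB97M-V/def2-TZVP//B3LYP-D3(BJ)/def2-SVP in the gas phase was 15.4 kcal/mol too high. Going from left to right, the calculation gives a reaction energy in electronic energy between the separate, relaxed molecules of the two sides at ωB97M-V/def2-TZVP//B3LYP-D3(BJ)/def2-SVP in the gas phase that comes to 0.4 kcal/mol.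

Now the acetyl carbon between its two oxygens. The new bond ends as O3-C4 at 1.39 Å at the product end of the path, and the saddle point has O3-C4 at 1.73 Å at the transition state. The forecast of 1.95 Å for O3-C4 was 0.22 Å too long. The breaking bond starts as O8-C4 at 1.38 Å at the reactant end of the path and stands as O8-C4 at 1.73 Å at the transition state. The forecast of 1.88 Å for O8-C4 was 0.15 Å too long, which counts as a hit. O3-C4 at the transition state, 1.73 Å, and O8-C4, 1.73 Å, are about the same. In the motion across the saddle point, O3-C4 makes up 47% of the stretching of the two forming and breaking bonds in the imaginary mode, and O8-C4 makes up 53% of the stretching of the two forming and breaking bonds in the imaginary mode.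

What about the electrons in these bonds? Here bond orders are Wiberg bond orders in the IAO basis and charges are IAO charges, at B3LYP-D3(BJ)/def2-SVP. Along the path O8-C4 and O3-C4 change together. Around the chain the transition state carries C2-C7 with a bond order of 1.33 at the transition state and C7-C6 with a bond order of 1.36. The two bonds from the chain to oxygen appear as C6-O8 with a bond order of 1.39 and O3-C2 with a bond order of 1.37. The oxygen taking up the acetyl group has a charge of -0.45 e on O3 at the reactant end of the path and a charge of -0.39 e on O3 at the transition state. The oxygen giving it up has a charge of -0.33 e on O8 at the reactant end of the path and a charge of -0.39 e on O8 at the transition state. The carbon in transit has a charge of 0.54 e on C4 at the reactant end of the path and a charge of 0.55 e on C4 at the transition state.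

How far have the two key bonds come? The saddle point has O3-C4 with a bond order of 0.48 and O8-C4 with a bond order of 0.48. O3-C4 has covered 50% of the way to its product bond order, and O8-C4 has covered 52% of the way to its product bond order. On average the two forming and breaking bonds stand at 51% of their change in bond order, and the calculation gives a synchronicity of 0.98 at the transition state. On the position of the saddle point along the path, the blind forecast that the transition state would be central holds: the transition state is central.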